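Read the two molecules before anything else. `o1[cH:5][cH:8][cH:4][cH:1]1` is furan, a five-membered ring of four carbons and one oxygen, and the ring oxygen is bonded to both C1 and C5. C4 and C8 sit between those two carbons, each carrying a hydrogen and no other group. The second molecule, `CO/[CH:2]=[CH:6]/C=O`, is a short chain built around a carbon-carbon double bond, C2-C6. C2 bears a methoxy group through its oxygen, and C6 bears an aldehyde group. The double bond is drawn trans, with the methoxy and aldehyde groups on opposite sides of it. Each of the two alkene carbons also carries one hydrogen.

Which bonds change? Two new bonds form, C5-C2 and C1-C6. C2-C6, C5-C8 and C4-C1 each drop to a single bond, and C8-C4 rises to a double bond. The whole step is `o1[cH:5][cH:8][cH:4][cH:1]1.CO/[CH:2]=[CH:6]/C=O>>CO[C@H:2]1[C@H:5]2O[C@H:1]([CH:4]=[CH:8]2)[C@@H:6]1C=O`. In the product, a six-membered ring of carbons runs through C1, C6, C2, C5, C8 and C4, and the oxygen bridges C1 and C5.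

Where, then, do the two paths part? Both start from the same molecules and make the same bonds. At each transition state the reacting atoms form a ring of six atoms, and the aldehyde's carbonyl group is s-cis to the C2-C6 double bond. The paths go by different names, endo and exo. The endo path leads to `CO[C@@H:2]1[C@@H:6](C=O)[C@H:1]2[CH:4]=[CH:8][C@@H:5]1O2` and the exo path to `CO[C@@H:2]1[C@@H:6](C=O)[C@@H:1]2[CH:4]=[CH:8][C@H:5]1O2`. The two drawings have the same atoms joined in the same order and differ in the configuration at C1 and C5.

Which of the two should have the lower barrier, and by how much? The forecaster reasoned that the trans arrangement would place one of the two groups endo on either approach. It mistakenly expected a close repulsive contact between an endo aldehyde and the lone pairs of the bridge oxygen, when in fact an endo group points away from that oxygen and the exo group is the one near it. The forecaster thought that overlap between the carbonyl carbon and the diene would only partly make up for this supposed repulsion. On the same mistaken premise, the repulsion should be somewhat smaller with the methoxy group endo. The forecaster expected that the exo path would have the lower barrier, and it guessed a definite size for the gap.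

Unless something else is named, an energy here is an electronic energy at ωB97M-V/def2-TZVP on geometries from B3LYP-D3(BJ)/def2-SVP in the gas phase, and a barrier is counted from the separated molecules. On the order of the two paths, the blind forecast that the exo path would have the lower barrier does not hold: the barrier in electronic energy above the separated molecules at ωB97M-V/def2-TZVP//B3LYP-D3(BJ)/def2-SVP in the gas phase on the endo path, 27.2 kcal/mol, is lower than that on the exo path, 28.5 kcal/mol. The blind forecast of 1.5 kcal/mol for the gap by which the exo path would lie below the other, both barriers taken in electronic energy above the separated molecules at ωB97M-V/def2-TZVP//B3LYP-D3(BJ)/def2-SVP in the gas phase, came out 2.8 kcal/mol too large.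

Put as a single gap, the barrier in electronic energy above the separated molecules at ωB97M-V/def2-TZVP//B3LYP-D3(BJ)/def2-SVP in the gas phase of the endo path lies 1.3 kcal/mol below that of the exo path. The endo path is favoured over the exo path, of the paths computed.

What of the products? Each path ends in its own product, and the two can be set beside each other. The reaction energy in electronic energy between the separate, relaxed molecules of the two sides at ωB97M-V/def2-TZVP//B3LYP-D3(BJ)/def2-SVP in the gas phase on the endo path, -2.9 kcal/mol, is higher than that on the exo path, -4.4 kcal/mol.

Next come the transition states themselves, with two bonds forming in each. By bond order is meant the Wiberg bond order in the IAO basis, by charge the IAO charge, at B3LYP-D3(BJ)/def2-SVP. Where do they stand along their paths? The transition state is central in both paths. Which of the new bonds, C5-C2 or C1-C6, has come further? C5-C2 is further along than C1-C6 at the endo transition state; at the exo transition state, C5-C2 is further along than C1-C6.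

Does anything else part the two transition states? The carbons of the new bonds, C1, C2, C5 and C6, can be compared between the paths, and so can the progress of the bonds. The two paths are about the same in the mean share of their change in bond order that the two forming bonds have made, the charge on C5, the charge on C1, the charge on C2, the charge on C6 and the synchronicity, all at the transition state.

One comparison remains, on the barriers themselves. The barrier in electronic energy above the separated molecules at B3LYP-D3(BJ)/def2-SVP in the gas phase on the endo path, 23.3 kcal/mol, is lower than that on the exo path, 25.2 kcal/mol.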